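`N#C[C:1]#[N+:6][O-:2].C/[CH:8]=[CH:9]\CO`

Bonds to make: C1-C9 forms and O2-C8 forms. Nothing is marked as breaking. The drawn structures also show that C1-N6 drops from a triple to a double bond and that C9-C8 drops to a single bond.

The labelled reaction is `N#C[C:1]#[N+:6][O-:2].C/[CH:8]=[CH:9]\CO>>C[C@@H:8]1[O:2][N:6]=[C:1](C#N)[C@@H:9]1CO`. The one partner is `N#C[C:1]#[N+:6][O-:2]`: a cyano group on C1, then N6 with a formal positive charge and O2 with a formal negative charge. The other partner is `C/[CH:8]=[CH:9]\CO`: C8 carries the methyl group and C9 carries the hydroxymethyl group. In the product `C[C@@H:8]1[O:2][N:6]=[C:1](C#N)[C@@H:9]1CO` the atoms C8, O2, N6, C1 and C9 are joined in a ring, the cyano group still sits on C1, and both C8 and C9 are stereocentres.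

At the saddle point the reacting atoms form a ring of five atoms. The saddle point and the minima on both sides were optimised at B3LYP-D3(BJ)/def2-SVP in the gas phase; every other level is a single point on those geometries.

Questions for later me. How high is the barrier at the geometry's own level? What does each of the other levels give for the same saddle point? By how much does each one differ from the geometry's own level, and in which direction?

Convention before any energy: barriers are counted from the separated molecules; unless something else is named they are given in electronic energy, in the gas phase, at B3LYP-D3(BJ)/def2-SVP.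

For the barriers, the barrier in electronic energy above the separated molecules in the gas phase, always with the saddle point and the minima on both sides as optimised at B3LYP-D3(BJ)/def2-SVP, comes to 7.5 kcal/mol at B3LYP-D3(BJ)/def2-SVP, 11.0 kcal/mol at M06-2X/6-311+G(d,p), 8.2 kcal/mol at PBE0-D3(BJ)/def2-SVP, 11.1 kcal/mol at ωB97X-D/def2-SVP and 13.1 kcal/mol at ωB97X-D/def2-TZVP.

Reaction energies, same order of levels. The geometry's own level gives a -46.8 kcal/mol reaction energy in electronic energy between the separate, relaxed molecules of the two sides at B3LYP-D3(BJ)/def2-SVP in the gas phase. Next comes a -56.2 kcal/mol reaction energy in electronic energy between the separate, relaxed molecules of the two sides at M06-2X/6-311+G(d,p)//B3LYP-D3(BJ)/def2-SVP in the gas phase. After that the calculation has a -53.7 kcal/mol reaction energy in electronic energy between the separate, relaxed molecules of the two sides at PBE0-D3(BJ)/def2-SVP//B3LYP-D3(BJ)/def2-SVP in the gas phase. The fourth entry is a -55.0 kcal/mol reaction energy in electronic energy between the separate, relaxed molecules of the two sides at ωB97X-D/def2-SVP//B3LYP-D3(BJ)/def2-SVP in the gas phase. The fifth entry is a -51.8 kcal/mol reaction energy in electronic energy between the separate, relaxed molecules of the two sides at ωB97X-D/def2-TZVP//B3LYP-D3(BJ)/def2-SVP in the gas phase.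

Now the shifts of the barrier against the geometry's own level, one at a time. In electronic energy in the gas phase, the change from B3LYP-D3(BJ)/def2-SVP to M06-2X/6-311+G(d,p)//B3LYP-D3(BJ)/def2-SVP raises the barrier, counted from the separated molecules, by 3.5 kcal/mol. In electronic energy in the gas phase, the change from B3LYP-D3(BJ)/def2-SVP to PBE0-D3(BJ)/def2-SVP//B3LYP-D3(BJ)/def2-SVP moves the barrier, counted from the separated molecules, by 0.7 kcal/mol, which counts as about the same. In electronic energy in the gas phase, the change from B3LYP-D3(BJ)/def2-SVP to ωB97X-D/def2-SVP//B3LYP-D3(BJ)/def2-SVP raises the barrier, counted from the separated molecules, by 3.6 kcal/mol. In electronic energy in the gas phase, the change from B3LYP-D3(BJ)/def2-SVP to ωB97X-D/def2-TZVP//B3LYP-D3(BJ)/def2-SVP raises the barrier, counted from the separated molecules, by 5.6 kcal/mol.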